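Which bonds have to be made and broken in `Clc1cccc(-c2ccc([CH:1]=[O:2])o2)c1.C/[CH:7]=[CH:5]/[N:4]1CCC[C@H]1C(=O)[OH:6]>>C[C@@H:7]([C@H:1](c1ccc(-c2cccc(Cl)c2)o1)[OH:2])/[CH:5]=[N+:4]1\CCC[C@H]1C(=O)[O-:6]`? Two bonds form, C1-C7 and O2-H6, and one breaks, H6-O6. In the reactants H6 is bonded to O6 of the acid group; in the product it is bonded to O2, now a hydroxyl oxygen on C1, and O6 carries a formal negative charge. The drawing shows changes in bond order as well: C5-C7 drops to a single bond, N4-C5 rises to a double bond, and O2-C1 drops to a single bond. In the product N4 carries a formal positive charge. The drawing shows an addition of a proline enamine to an aldehyde. OrbMol v2, a neural network potential, gave the numbers.

What has to be known next? How high is the saddle point of this step, and in which kind of energy is that height given? Before any number, one convention: the zero is the separated molecules, the scale gas-phase electronic energy, unless said otherwise.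

How high, then, is the saddle point? The calculation finds a barrier that comes to 4.9 kcal/mol in electronic energy above the separated molecules. Only one starting conformer was followed. A sceptic asks what that figure leaves out: what happens when free energy replaces electronic energy? The treatment after Grimme gives each vibration an entropy between that of a harmonic oscillator and that of a free rotor, the softer the vibration the closer to the rotor, while zero-point energy and enthalpy stay harmonic. Next comes a barrier that comes to 20.3 kcal/mol in free energy (Grimme, 1 atm) above the separated molecules. How large is the shift? Free energy (low modes after Grimme, 1 atm) in place of electronic energy raises the barrier, counted from the separated molecules, by 15.4 kcal/mol. And does the standard state count? At the other standard state the calculation has a barrier that comes to 18.4 kcal/mol in free energy (Grimme, 1 M) above the separated molecules. And the shift there? Free energy (low modes after Grimme, 1 M) in place of electronic energy raises the barrier, counted from the separated molecules, by 13.5 kcal/mol. A fit to DFT on like steps has the saddle point lowered by three tenths of a kcal/mol.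

One question remains: where does the step lead? The step has a 1.5 kcal/mol reaction energy in electronic energy between the minima at the two ends of the path. The potential was fitted to ωB97M-V/def2-TZVPD.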